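`COC(=O)[C:1]1=[C:7](Oc2ccccc2)[CH2:6][S:8](=O)(=O)[CH2:4]1`

Two groups sit on the doubly bound carbons of the ring: C1 carries a methyl ester through its carbonyl carbon, and C7 carries a phenoxy group through the ether oxygen, as the drawn reaction has it: `COC(=O)[C:1]1=[C:7](Oc2ccccc2)[CH2:6][S:8](=O)(=O)[CH2:4]1>>COC(=O)[C:1]([C:7](Oc1ccccc1)=[CH2:6])=[CH2:4].O=[S:8]=O`. The step drawn here, read from left to right, is a cheletropic loss of sulfur dioxide from a 3-sulfolene to a diene.

The reactant `COC(=O)[C:1]1=[C:7](Oc2ccccc2)[CH2:6][S:8](=O)(=O)[CH2:4]1` holds one five-membered ring of four carbons and one sulfur. Its members run C1, C7, C6, S8, C4 and back to C1, with the carbon-carbon double bond between C1 and C7. S8 is a sulfone sulfur: it bears two oxygens outside the ring and is singly bound to the methylene carbons C6 and C4. The two methylene groups have different neighbours. C6 is attached to the phenoxy-bearing C7, and C4 is attached to the ester-bearing C1. Each methylene carbon carries two hydrogens and no other substituent, and neither C1 nor C7 carries a hydrogen. The phenyl ring is joined to C7 through the ether oxygen alone, and no bond of the phenyl ring or the ester group changes in this step.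

Both carbon-sulfur bonds of the ring are lost: C6-S8 breaks and C4-S8 breaks. S8 departs with its two oxygens as sulfur dioxide, `O=S=O`. No connection arises between atoms that were apart in the reactant, as each carbon-carbon link of the four-carbon chain is already present in the ring. Along that chain, C6-C7 rises to a double bond, C1-C4 rises to a double bond and C7-C1 drops to a single bond. The organic product `[CH2:6]=[C:7](Oc1ccccc1)[C:1](=[CH2:4])C(=O)OC` is an open-chain diene with methylene ends at C6 and C4, bearing the phenoxy group on C7 and the ester group on C1.

Geometries from B3LYP-D3(BJ)/def2-SVP; on them electronic energies in the gas phase, barriers from the reactant at its lowest located minimum. Between B3LYP-D3(BJ)/def2-SVP and ωB97M-V/def2-TZVP this step's barrier moves by +14.5 kcal/mol: from 19.0 kcal/mol to 33.5 kcal/mol. Its class, 477 steps computed alike, has a median of +14.2 kcal/mol for that change, with eight of ten from +13.2 kcal/mol to +15.4 kcal/mol: this step lies inside that span. A next step of this class computed alike: its barrier at B3LYP-D3(BJ)/def2-SVP plus the class's median, give or take 1.2 kcal/mol, is what to expect at ωB97M-V/def2-TZVP: it held in eight of ten or more of these steps. For this step the sum is 33.2 kcal/mol and the barrier at ωB97M-V/def2-TZVP 33.5 kcal/mol: 0.3 kcal/mol apart, within the allowance.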